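On the left of `Fc1ccc([C:5]#[N+:1][N-:9][C:4](c2ccccc2)=[O:2])cc1>>Fc1ccc(-[c:5]2[o:2][c:4](-c3ccccc3)[n:9][n:1]2)cc1`, C5 carries a para-fluorophenyl group and C4 carries a plain phenyl group. The step drawn here, read from left to right, is a ring closure of an N-acyl nitrile imine to a 1,3,4-oxadiazole.

The reactant is an open chain, which runs from the fluorinated ring through C5, N1, N9 and C4 to O2, with the phenyl group as a branch at C4. C5 is triple-bonded to N1, and N1 carries a formal positive charge. N9 carries a formal negative charge and is joined by a single bond to C4. C4 is a carbonyl carbon, with O2 double-bonded to it at the open end of the chain. The two charges sit on neighbouring nitrogens, and the molecule is neutral overall.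

The product is a neutral molecule with a five-membered ring made of two carbons, two nitrogens and one oxygen, and each ring carbon bears an aryl group. The new bond on the right is C5-O2, which joins the two ends of the chain and closes the ring. No bond is gone, and no atom leaves its partner. C5 has two neighbours on the left, its aryl carbon and N1, and O2 is its third on the right. Drawn with alternating bonds, the ring has a double bond between C5 and N1, where the left side has a triple bond. N9-C4 rises to a double bond, and C4-O2 drops to a single bond. N1 and N9 carry no formal charge on the right.

Reaction energies are differences between the reactant and the product, each at its lowest located minimum; one set of geometries, optimised at B3LYP-D3(BJ)/def2-SVP, serves both levels; the energies are electronic, in the gas phase. For this step the calculation gives a reaction energy of -38.0 kcal/mol at M06-2X/def2-TZVP and of -41.3 kcal/mol at ωB97M-V/def2-TZVP, a shift of -3.3 kcal/mol. Within the class, over 134 counted steps, the same change of level shifts the reaction energy by -3.3 kcal/mol in the median, by -3.6 kcal/mol to -3.1 kcal/mol in eight of ten; this step is among those counted and lies inside that span. For a further step in this class, take 3.3 kcal/mol off its reaction energy at M06-2X/def2-TZVP to estimate the one at ωB97M-V/def2-TZVP, give or take 0.3 kcal/mol, that span's farthest reach from its median; what the margin covers is the shift's spread among the counted steps, not the error of either level. On this step -38.0 kcal/mol less 3.3 kcal/mol gives -41.3 kcal/mol, which is the value computed at ωB97M-V/def2-TZVP to the tenth.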